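The forecaster's first thought was that a dipole would add across an alkene to close a ring. I write the reaction down before I go on: `CC[C:8]#[N+:3][N-:9]C.N#C[C:2](C#N)=[CH2:4]>>CC[C:8]1=[N:3][N:9](C)[C:2](C#N)(C#N)[CH2:4]1`. To fix the names, partner A is `CC[C:8]#[N+:3][N-:9]C`, which bears N3, C8 and N9, and partner B is `[CH2:4]=[C:2](C#N)C#N`, which bears C2 and C4. I read the bonds off the drawing. C8-C4 forms. N9-C2 forms. The product holds a ring of five atoms, and C2 keeps both cyano groups in it.

Now I retell the reasoning. The forecaster reasoned that N9 would carry the bulk of the dipole's electron density. It thought that the two cyano groups would pull density away from C2. The forecaster mistook C2 for the electrophilic carbon, which in this alkene is C4; it therefore pictured C2 as the site that would accept N9, and it reasoned that C4 would pair with C8. It expected N9-C2 to be the slower bond to build, since that bond should create a quaternary carbon with two cyano groups. The forecaster judged that C8 and C4 would be accessible termini. One length should therefore be shorter than the other at the saddle point, and the forecaster thought that N9-C2 would be the long one. On the barrier, the forecaster argued that the dipole would be a reactive species of high energy and that the alkene would be activated. It concluded that the climb from the complex should be small. The forecaster reasoned that a small climb with a large release of energy would put the transition state early. It expected the new bonds to stand well away from their final lengths there.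

That is the forecast. I turn to the calculation, geometry before energy.

I take the carbon-carbon contact. The optimised saddle point has C8-C4 at 2.39 Å at the transition state. On this distance, the forecast of 2.20 Å for C8-C4 is 0.19 Å shorter than the calculated value. For scale, I note C8-C4 at 1.52 Å at the product end of the path.

Next the nitrogen-carbon contact. Here the same structure shows N9-C2 at 2.87 Å at the transition state. The forecast of 2.60 Å for N9-C2 is 0.27 Å shorter than the calculated value. The ring closes with N9-C2 at 1.48 Å at the product end of the path.

Lengths are one measure. I want bond orders as well. A word on terms: by bond order is meant the Wiberg bond order in the IAO basis, by charge the IAO charge, at B3LYP-D3(BJ)/def2-SVP. In these terms, the bond order of C8-C4 at the transition state, 0.21, is larger than that of N9-C2, 0.07. As shares of the whole change, C8-C4 has covered 11% of the way to its product bond order at the transition state, and N9-C2 has covered 3% of the way to its product bond order. Over both, the two forming bonds have made 7% of their change in bond order on average. Where the saddle point lies on the path: the blind forecast that the transition state would be early holds: this is an early transition state.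

I check whether electrons move between the two molecules. At this point partner A has given up 0.20 e of charge at the transition state.

Now the energies. I state the convention once: the level is ωB97M-V/def2-TZVP//B3LYP-D3(BJ)/def2-SVP in the gas phase and the energies are given in electronic energy with zero-point energy, unless something else is named; a barrier is counted from the complex of the two partners. I ask what it costs to bend each molecule and what their contact returns. The answer is that the 2.4 kcal/mol of electronic energy to distort partner A, the 1.6 kcal/mol of electronic energy to distort partner B and the electronic interaction energy of -14.7 kcal/mol between them add up to the barrier of -10.7 kcal/mol in electronic energy above the separated molecules at B3LYP-D3(BJ)/def2-SVP in the gas phase. I ask next how the two ends of the path compare. The computed profile has a reaction energy of -57.3 kcal/mol in electronic energy with zero-point energy between the minima at the two ends of the path at ωB97M-V/def2-TZVP//B3LYP-D3(BJ)/def2-SVP in the gas phase. The height of the saddle point remains. Counted as stated, the calculation finds a barrier in electronic energy with zero-point energy above the complex of the two partners at ωB97M-V/def2-TZVP//B3LYP-D3(BJ)/def2-SVP in the gas phase that comes to 1.1 kcal/mol. For that height, the blind forecast of 6.0 kcal/mol for the barrier in electronic energy with zero-point energy above the complex of the two partners at ωB97M-V/def2-TZVP//B3LYP-D3(BJ)/def2-SVP in the gas phase lies 4.9 kcal/mol over the calculated value.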